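Three groups stand at the reacting atoms of `O=[C:6]1[CH2:8]/[C:5](=C\c2ccoc2)[O:3]1`: a carbonyl oxygen on C6, two hydrogens on the methylene carbon C8, and on C5 an exocyclic double bond to a carbon that bears one hydrogen and a furan ring. The step as drawn is `O=[C:6]1[CH2:8]/[C:5](=C\c2ccoc2)[O:3]1>>O=[C:6]=[O:3].C(c1ccoc1)=[C:5]=[CH2:8]`. As drawn, from left to right, this step is a loss of carbon dioxide from a 4-alkylidene beta-lactone to an allene. The reactant side is one molecule, built on a four-membered ring of three carbons and one oxygen. The product side holds two molecules. One is carbon dioxide, `O=[C:6]=[O:3]`, made up of C6, its carbonyl oxygen and the former ring oxygen O3. The other is the allene `[CH2:8]=[C:5]=Cc1ccoc1`, with C5 as its central carbon, C8 as its methylene end and the carbon bearing the furan ring as its other end. Two bonds break: C8-C6, between the methylene carbon and the carbonyl carbon, and O3-C5, between the ring oxygen and the carbon of the exocyclic double bond. These two bonds lie opposite each other in the ring, and their loss leaves two bonded pairs, C6 with O3 and C5 with C8. Each pair gains a bond: C6-O3 rises to a double bond, and C8-C5 rises to a double bond. The geometries, the harmonic frequencies and the energies all come from one level, B3LYP-D3(BJ)/def2-SVP in the gas phase; the two reaction energies told here are taken between the separate, relaxed molecules of the two sides, as the product side's energy less the reactant side's; the class is one in which one molecule becomes two. A correction of -3.3 kcal/mol leads from this step's reaction energy of 1.1 kcal/mol in electronic energy to -2.2 kcal/mol with zero-point energy. Every vibration keeps some energy even at absolute zero, its zero-point energy; one molecule ends as two, so some vibrations have turned into free motion, and the product side holds less zero-point energy. Whatever the class, over 8,144 computed steps in which one molecule becomes two, the largest with 24 non-hydrogen atoms, the corrections centre on a median of -3.8 kcal/mol, with four in five between -5.0 kcal/mol and -2.4 kcal/mol; for a step whose class is not counted, that gives: electronic reaction energy less 3.8 kcal/mol, margin 1.4 kcal/mol. In this one class 60 steps are counted: median correction -3.1 kcal/mol, four fifths of them between -3.3 kcal/mol and -2.9 kcal/mol; this step's own correction lies at the lower end of that range. The reaction energy with zero-point energy of a further step of this class is estimated by its electronic reaction energy less 3.1 kcal/mol, the margin being 0.2 kcal/mol, that range's farthest reach from its median; both margins are on the correction between the two kinds of energy, neither on the level's own error. The coarser rule, worked on this step, gives -2.7 kcal/mol where the calculation has -2.2 kcal/mol: 0.5 kcal/mol apart, inside the coarser rule's margin of 1.4 kcal/mol. Worked with the class's median, 1.1 kcal/mol less 3.1 kcal/mol comes to -2.0 kcal/mol, 0.2 kcal/mol from the computed -2.2 kcal/mol, inside the class's margin of 0.2 kcal/mol; on this step the class's rule is the closer of the two.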